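Start with the bonds that have to be made and broken in `o1[cH:8][cH:2][cH:6][cH:1]1.COC(=O)[CH:3]=[CH2:9]>>COC(=O)[C@H:3]1[C@@H:1]2O[C@@H:8]([CH:2]=[CH:6]2)[CH2:9]1`. What is new? C8-C9 forms, joining a ring carbon beside the oxygen of `[cH:6]1[cH:2][cH:8]o[cH:1]1` to the methylene end of `[CH2:9]=[CH:3]C(=O)OC`. C1-C3 forms as well, from the other carbon on that oxygen to the carbon that carries the ester group. And what is given up? C9-C3 drops to a single bond, and so do C8-C2 and C6-C1, while C2-C6 rises to a double bond. Read the product and you see a six-membered carbon ring, with the oxygen bridging C1 and C8.

The step drawn here, read from left to right, is a Diels-Alder reaction.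

At the saddle point the reacting atoms form a ring of six atoms, in the endo form. That saddle point and the minima on both sides were optimised at B3LYP-D3(BJ)/def2-SVP, in gas phase, and every other level you meet today is a single point on those structures. Two questions are open. How high is the barrier? And how far does that number differ from level to level on this one set of structures?

Unless something else is named, barriers are counted from the separated molecules and given in electronic energy, in the gas phase, at B3LYP-D3(BJ)/def2-SVP. For the geometry's own level, the calculation gives a barrier that comes to 14.1 kcal/mol above the separated molecules, in electronic energy at B3LYP-D3(BJ)/def2-SVP in the gas phase. The step comes with a reaction energy that comes to -9.6 kcal/mol between the separate, relaxed molecules of the two sides, in electronic energy at B3LYP-D3(BJ)/def2-SVP in the gas phase.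

Now keep the structures and take B3LYP/6-31G(d). What do you get? On the same geometries you have a barrier that comes to 21.1 kcal/mol above the separated molecules, in electronic energy at B3LYP/6-31G(d)//B3LYP-D3(BJ)/def2-SVP in the gas phase. For the two ends of the step you have a reaction energy that comes to -4.1 kcal/mol between the separate, relaxed molecules of the two sides, in electronic energy at B3LYP/6-31G(d)//B3LYP-D3(BJ)/def2-SVP in the gas phase. And the shift? With B3LYP-D3(BJ)/def2-SVP as the reference, B3LYP/6-31G(d)//B3LYP-D3(BJ)/def2-SVP gives a barrier, counted from the separated molecules, that is 7.0 kcal/mol higher, in electronic energy in the gas phase.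

Stay with that basis set and turn to M06-2X/6-31G(d). Here the saddle point has a barrier that comes to 14.1 kcal/mol above the separated molecules, in electronic energy at M06-2X/6-31G(d)//B3LYP-D3(BJ)/def2-SVP in the gas phase. The two ends of the step stand at a reaction energy that comes to -16.0 kcal/mol between the separate, relaxed molecules of the two sides, in electronic energy at M06-2X/6-31G(d)//B3LYP-D3(BJ)/def2-SVP in the gas phase. What is the shift this time? From B3LYP-D3(BJ)/def2-SVP to M06-2X/6-31G(d)//B3LYP-D3(BJ)/def2-SVP the barrier, counted from the separated molecules, moves by 0.0 kcal/mol: the two values count as about the same; both barriers are in electronic energy in the gas phase.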